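What stands on the atoms that react in `CCC[C:8]1=[C:2](C)[C@@H:9]2CC[C@H:3]1[C:4]2=[O:5]`? C8 carries a propyl group and C2 a methyl group, and these two carbons share the ring double bond. C9 and C3 each carry one hydrogen and flank that double bond, C9 bonded to C2 and C3 bonded to C8. C4 is a carbonyl carbon, double-bonded to O5 and single-bonded to C9 and C3, with no other partner.

What links C9 and C3 apart from C4? Two routes do: a chain of two methylene carbons, and the path through C2 and C8. C9 and C3 are therefore bridgeheads, and the carbonyl carbon C4 is a one-atom bridge between them.

What happens to this skeleton? The reaction as drawn is `CCC[C:8]1=[C:2](C)[C@@H:9]2CC[C@H:3]1[C:4]2=[O:5]>>CCC[C:8]1=[CH:3]CC[CH:9]=[C:2]1C.[C-:4]#[O+:5]`. The carbonyl bridge departs whole, as carbon monoxide, and two bonds break, C9-C4 and C3-C4.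

What becomes of the carbons left behind? With C4 gone, C9 and C3 each have one bond open. C9-C2 rises to a double bond, C8-C3 rises to a double bond, and C2-C8 drops to a single bond.

What remains of the ring system? The organic product `CCC[C:8]1=[CH:3]CC[CH:9]=[C:2]1C` is a six-membered ring holding two conjugated double bonds. The propyl group stays on C8, the methyl group stays on C2, and the two methylene carbons of the chain stay as they were.

How high is the pass from the bridged ketone to these two products?

No structure was relaxed in a solvent: each number there rests on single points at the gas-phase geometries and is set against the gas phase; energies are electronic, at B3LYP-D3(BJ)/def2-SVP, the barrier counted from the minimum at the reactant end of the path; 0.5 kcal/mol or less counts as about the same. For this loss of carbon monoxide, the calculation gives a barrier of 36.6 kcal/mol in the gas phase. In acetonitrile the conductor-like model raises the barrier by 1.9 kcal/mol and SMD raises it by 2.8 kcal/mol. In toluene the conductor-like model raises the barrier by 1.0 kcal/mol and SMD raises it by 2.1 kcal/mol. In the conductor-like model the barrier comes out 0.9 kcal/mol higher in acetonitrile than in toluene.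

Charges are IAO charges. The labelled atoms are, as drawn, the ring carbons C2, C3, C8 and C9, the bridge carbon C4 and its oxygen O5; at them C9-C4 and C3-C4 break, C9-C2 and C8-C3 rise to double bonds, C2-C8 drops to a single bond, and C4-O5 ends as the triple bond of carbon monoxide. Signs aside, the labelled atoms bear 0.43 e less charge at the transition state than at the reactant end of the path. Take 100 steps computed alike whose labelled atoms bear over 0.10 e less charge, signs aside, at the transition state: acetonitrile in the conductor-like model lowers the barrier in 31 of them, leaves it about the same in 36 and raises it in 33; this step is among the 33 with the higher barrier; in SMD acetonitrile raises this step's barrier.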